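`O=[C:3]1[CH2:6][C:5](c2cccc(Cl)c2)=[C:4](Cl)[CH2:9][O:2]1>>O=[C:3]=[O:2].Clc1cccc([C:5](=[CH2:6])[C:4](Cl)=[CH2:9])c1`

`C[Si](C)(C)O[C:5]1=[C:4](Cl)[CH2:9][O:2][C:3](=O)[CH2:6]1>>C[Si](C)(C)O[C:5]([C:4](Cl)=[CH2:9])=[CH2:6].O=[C:3]=[O:2]`

Read from left to right, both reactions drawn here are of one class: each is a retro-hetero-Diels-Alder loss of carbon dioxide from a 3,6-dihydro-2-pyranone to a diene.

The single change between the two structures is the group on C5. In the 3-chlorophenyl member this group is a benzene ring, bound to C5 through a ring carbon and carrying its chlorine at the meta position; in the trimethylsiloxy member it is a trimethylsiloxy group, bound to C5 through its oxygen. The rest of the two reactants is alike. Each is a six-membered ring of the atoms C3, C6, C5, C4, C9 and O2. C3 is the carbonyl carbon of a ring ester and O2 is the ring oxygen of that ester; C6 and C9 are methylene carbons; C5 and C4 share the ring double bond, and C4 carries a chlorine. In both members C6-C3 and C9-O2 break, and no bond forms between atoms that are apart in the reactant. C6-C5, C4-C9 and O2-C3 each rise to a double bond, and C5-C4 drops to a single bond. The changed group stands on neither breaking bond: C5 is directly bonded to C6, an end of the breaking C6-C3, and C5 is itself an end of C6-C5 and C5-C4. The products are carbon dioxide, built from C3, O2 and the carbonyl oxygen, and an open-chain diene with C6 and C9 as its methylene ends, the chlorine on C4 and the changed group on C5.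

All barriers here come from one level, B3LYP-D3(BJ)/def2-SVP, in the gas phase; at 1.0 kcal/mol or less a gap counts as too close to call; the zero of both barriers is the reactant at its lowest located minimum; one set of geometries, from B3LYP-D3(BJ)/def2-SVP, serves both kinds of energy, and the harmonic frequencies come from there too; a zero-point-corrected energy holds the electronic energy and the zero-point energy of the harmonic vibrations.

The 3-chlorophenyl member comes to a barrier of 39.4 kcal/mol in electronic energy, the trimethylsiloxy member to one of 32.5 kcal/mol: the two lie 6.9 kcal/mol apart, and the trimethylsiloxy member has the lower barrier.

In the zero-point-corrected energy, the 3-chlorophenyl member has a barrier of 36.9 kcal/mol and the trimethylsiloxy member one of 30.6 kcal/mol: the two lie 6.3 kcal/mol apart, and the trimethylsiloxy member has the lower barrier.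

Between electronic energy and the zero-point-corrected energy the two barriers move by -2.5 kcal/mol (the 3-chlorophenyl member) and -1.9 kcal/mol (the trimethylsiloxy member); taken as the trimethylsiloxy member's barrier less the 3-chlorophenyl member's, the gap is -6.9 kcal/mol in electronic energy and -6.3 kcal/mol in the zero-point-corrected energy, a move of 0.6 kcal/mol.

Over 387 counted pairs, made of 306 reactions of this class, a gap moves by 0.1 kcal/mol in the median where a barrier moves by 2.5 kcal/mol (sizes alone), and by 0.4 kcal/mol or less in eight pairs of ten; counted over the 267 pairs whose gap is called in electronic energy: the same order in the zero-point-corrected energy in 257, the other order in none, too close to call in 10; this pair is one of those counted.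

Where a further pair of the class comes in, take the gap in electronic energy as the estimate of the gap in the zero-point-corrected energy, usually to within 0.4 kcal/mol; a barrier by itself moves by 2.5 kcal/mol in the median, at least twice as far as a gap (0.1 kcal/mol); the 0.4 kcal/mol comes from the spread of the gaps' moves and says nothing of the error of the harmonic treatment.

For this pair the gap's move is 0.6 kcal/mol: beyond the 0.4 kcal/mol that covers eight cases of ten; the pair's order holds: the trimethylsiloxy member has the lower barrier in electronic energy and in the zero-point-corrected energy.

How often such an estimate holds was counted on some computed cases of the class; for further cases it may hold less often.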